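Look at the reaction as drawn on the board: `CC(=O)[C:4]#[N+:2][N-:6]C.C[C:3]#[C:9]C(F)(F)F>>CC(=O)[c:4]1[n:2][n:6](C)[c:3](C)[c:9]1C(F)(F)F`. Begin with the groups, atom by atom. C4 carries an acetyl group, N6 carries a methyl group, and N2 sits between them with no group of its own. On the other molecule, C3 carries a methyl group and C9 carries a trifluoromethyl group. Partner A is `C[N-:6][N+:2]#[C:4]C(C)=O`, which bears N2, C4 and N6, and partner B is `C[C:3]#[C:9]C(F)(F)F`, which bears C3 and C9. The step drawn here, read from left to right, is a 1,3-dipolar cycloaddition of a nitrile imine to an alkyne.

What has to change? Trace the product and you will see. Two bonds form, C4-C9 and N6-C3. The product is a five-membered ring with two neighbouring nitrogens in it. C4-N2 is drawn as a triple bond on the left and is a ring bond on the right, and the same goes for C9-C3. That leaves you with some open questions. Which of the two new bonds has come further at the transition state? Which partner gives electrons? What does it cost to bend each partner into shape? And how high is the barrier?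

Go to the saddle point. Its structure shows 2.37 Å for C4-C9 and 2.38 Å for N6-C3 at the transition state. At the other end of the path you find a C4-C9 distance of 1.44 Å at the product end of the path and an N6-C3 distance of 1.37 Å. Before we go on, a word on the definitions we are using: the bond orders are of Wiberg's kind, in the IAO basis and the charges are IAO charges. In the saddle point you read C4-C9 with a bond order of 0.21 at the transition state and N6-C3 with a bond order of 0.19. So which new bond has come further? C4-C9 and N6-C3 are about equally far along at the transition state. And the two drawn triple bonds? There you have C4-N2 with a bond order of 2.05 at the transition state and C9-C3 with a bond order of 2.53. Where does this point lie between the two ends? The two forming bonds have made 16% of their change in bond order on average. The transition state is early, and the path has a single stage.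

Now for the electrons. Which way do they go? Partner A has given up 0.09 e of charge at the transition state, and partner B has taken up 0.09 e of charge at the transition state.

Let us turn to energies. What follows is electronic energy at B3LYP-D3(BJ)/def2-SVP in the gas phase, with each barrier counted from the complex of the two partners, wherever nothing else is named. Do the frontier orbitals single out one direction? The gap from the HOMO of partner A to the LUMO of partner B at B3LYP-D3(BJ)/def2-SVP, 6.6 eV, and the gap from the HOMO of partner B to the LUMO of partner A at B3LYP-D3(BJ)/def2-SVP, 6.7 eV, are about the same. What about the price of bending? The electronic distortion energy of partner A at B3LYP-D3(BJ)/def2-SVP in the gas phase, 9.7 kcal/mol, and that of partner B, 8.8 kcal/mol, are about the same. Set against that bill, the calculation finds an electronic interaction energy of -15.7 kcal/mol between the two distorted partners at the transition state at B3LYP-D3(BJ)/def2-SVP in the gas phase. So how high is the pass? You arrive at a barrier that comes to 9.9 kcal/mol above the complex of the two partners, in electronic energy at B3LYP-D3(BJ)/def2-SVP in the gas phase. And where does the step end? It ends with a reaction energy of -103.4 kcal/mol between the minima at the two ends of the path, in electronic energy at B3LYP-D3(BJ)/def2-SVP in the gas phase.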